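On seeing the structures, the forecaster thought of a six-membered cyclic azo compound. The step as drawn is `O=C(C(F)(F)F)[C:6]1=[CH:5][C@@H:2](c2ccccc2)[N:1]=[N:3][CH2:4]1>>O=C(C(F)(F)F)[C:6](/[CH:5]=[CH:2]\c1ccccc1)=[CH2:4].[N:1]#[N:3]`. The step drawn here, read from left to right, is a retro-Diels-Alder loss of dinitrogen from a 3,6-dihydropyridazine to a diene.

Read off the drawing, the ring runs from C6 to C5, on to C2, N1, N3 and C4, and back to C6. It holds a double bond between C5 and C6 and another between N1 and N3. C2 carries the phenyl group, C4 is a methylene, and C6 bears the trifluoroacetyl group. Two bonds break, C2-N1 and C4-N3. The two nitrogens leave as dinitrogen, with N1-N3 rising to a triple bond, and the four carbons C4, C6, C5 and C2 remain as a diene: C2-C5 rises to a double bond, C6-C4 rises to a double bond, and C5-C6 drops to a single bond. The phenyl group stays on C2 in that diene, and the trifluoroacetyl group stays on C6.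

What should the transition state look like? The forecaster reasoned that the loss of dinitrogen should make the step strongly downhill. It reasoned that conjugation with the phenyl group and the trifluoroacetyl group should stabilise the new diene further. The forecaster concluded that so large a driving force should place the transition state early. The two breaking bonds were not expected to stretch to the same extent. The forecaster reasoned that radical or cationic character at C2 should spread into the phenyl ring, and that C2-N1 should therefore stretch further than C4-N3. It thought that the trifluoroacetyl group on C6 would oppose positive character near C4 and would keep C4-N3 comparatively short. For the barrier, the forecaster reasoned that a ring of this kind should lose dinitrogen with moderate heating (a mistaken premise, as such dihydropyridazines usually lose it with no heating at all), and that the benzylic and conjugating substituents should lower the barrier somewhat.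

Now the geometry. The calculation locates a saddle point with a single imaginary frequency of 277i cm-1. Of the stretching of the two breaking bonds in the imaginary mode, C2-N1 makes up 63%. How far has each bond stretched at that point? The optimised structures have C2-N1 at 1.53 Å at the reactant end of the path and C2-N1 at 2.06 Å at the transition state. The forecast of 2.30 Å for C2-N1 came out 0.24 Å too long. The other breaking bond stands at C4-N3 at 1.49 Å at the reactant end of the path and then at C4-N3 at 1.63 Å at the transition state. For this bond, the forecast of 2.02 Å for C4-N3 came out 0.39 Å too long. Side by side, C4-N3 at the transition state, 1.63 Å, is shorter than C2-N1, 2.06 Å.

Lengths alone leave open how much of each bond remains, and bond orders speak to that. The charges are IAO charges and the bond orders are of Wiberg's kind, in the IAO basis, at B3LYP-D3(BJ)/def2-SVP. The saddle point has C2-N1 with a bond order of 0.43 at the transition state and C4-N3 with a bond order of 0.74. Within the carbon framework it has C2-C5 with a bond order of 1.33, C6-C4 with a bond order of 1.13 and C5-C6 with a bond order of 1.47. Between the two nitrogens stands N3-N1 with a bond order of 2.36. C2-N1 has covered 53% of the way to its product bond order, and C4-N3 has covered 23% of the way to its product bond order. The two breaking bonds have made 38% of their change in bond order on average. C2-N1 is further along than C4-N3 at the transition state. As to the position of the saddle point along the path, the blind forecast that the transition state would be early holds: the transition state is early. Along the path the bonds change in one stage.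

How much energy does the step release, and how high is the climb? Unless something else is named, an energy here is a free energy (low modes after Grimme, 1 M) at ωB97M-V/def2-TZVP on geometries from B3LYP-D3(BJ)/def2-SVP in the gas phase, and a barrier is counted from the minimum at the reactant end of the path. Across the step the calculation gives a reaction energy of -41.7 kcal/mol in free energy (low modes after Grimme, 1 M) between the minima at the two ends of the path at ωB97M-V/def2-TZVP//B3LYP-D3(BJ)/def2-SVP in the gas phase. A comparison of media comes next. Going from the gas phase to the SMD (solvation model based on density) continuum model of toluene at B3LYP-D3(BJ)/def2-SVP, in electronic energy, raises the barrier, counted from the reactant at its lowest located minimum, by 1.4 kcal/mol. Going from the gas phase to the SMD (solvation model based on density) continuum model of acetonitrile at B3LYP-D3(BJ)/def2-SVP, in electronic energy, raises the barrier, counted from the reactant at its lowest located minimum, by 2.8 kcal/mol. The remaining comparison runs over the electronic structure methods. With the saddle point and the minima on both sides kept as optimised at B3LYP-D3(BJ)/def2-SVP, the barrier in free energy (low modes after Grimme, 1 M) above the minimum at the reactant end of the path in the gas phase comes to 5.8 kcal/mol at B3LYP-D3(BJ)/def2-SVP, 6.0 kcal/mol at B3LYP/6-31G(d), 12.3 kcal/mol at ωB97X-D/def2-SVP, 10.9 kcal/mol at ωB97X-D/def2-TZVP and 11.0 kcal/mol at ωB97M-V/def2-TZVP. The blind forecast of 28.0 kcal/mol for the barrier in free energy (low modes after Grimme, 1 M) above the minimum at the reactant end of the path at ωB97M-V/def2-TZVP//B3LYP-D3(BJ)/def2-SVP in the gas phase came out 17.0 kcal/mol too high.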